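Let us start with what we can read off the board. The whole step is `COC(=O)C[C:7]#[N+:6][S-:4].CS[CH:2]=[CH2:8]>>COC(=O)C[C:7]1=[N:6][S:4][CH2:8][C@@H:2]1SC`, and the molecule `COC(=O)C[C:7]#[N+:6][S-:4]` is common to both members. In it S4 carries the formal negative charge and N6 the formal positive charge. C7 bears a methylene group, and that methylene group carries the ester group. The alkene is `CS[CH:2]=[CH2:8]` in the methylthio member and `C[Se][CH:2]=[CH2:8]` in the methylseleno member. C8 is a bare methylene end, and C2 bears the group we vary. Two bonds form, C7-C2 and S4-C8, while C2-C8 drops to a single bond. C7-N6 is drawn triple on the left and double on the right. The product `COC(=O)CC1=NSC[C@@H]1SC` has a five-membered ring, and so does `COC(=O)CC1=NSC[C@H]1[Se]C`.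

The one change is sulfur for selenium in the group on C2. That group sits directly on an atom that gains a bond, and C8 lies next to it.

The forecaster reasoned that the alkene would act as the nucleophilic partner. It reasoned that selenium would hold its lone pair at a higher energy than sulfur and would narrow the frontier gap. The forecaster argued that selenium should also stabilise any partial charge on C2 as C7 approached. It expected the selenium alkene to distort at a smaller cost. The forecaster concluded that the methylseleno member would have the lower barrier and guessed a figure for the gap.

Now we bring in the energies. Barriers are counted from the separated molecules; unless something else is named they are given in electronic energy, in the gas phase, at ωB97M-V/def2-TZVP//B3LYP-D3(BJ)/def2-SVP. The blind forecast that the methylseleno member would have the lower barrier holds: the barrier in electronic energy above the separated molecules at ωB97M-V/def2-TZVP//B3LYP-D3(BJ)/def2-SVP in the gas phase for the methylthio member, 9.2 kcal/mol, is higher than that for the methylseleno member, 7.5 kcal/mol. For the size of the gap, the blind forecast of 1.0 kcal/mol for the gap by which the methylseleno member would lie below the other, both barriers taken in electronic energy above the separated molecules at ωB97M-V/def2-TZVP//B3LYP-D3(BJ)/def2-SVP in the gas phase, came out 0.7 kcal/mol too small, which counts as a hit. Read from the methylthio member to the methylseleno member, the barrier in electronic energy above the separated molecules at ωB97M-V/def2-TZVP//B3LYP-D3(BJ)/def2-SVP in the gas phase of the methylseleno member lies 1.7 kcal/mol below that of the methylthio member.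

We now walk up to the two saddle points and take C7-C2, the bond at the varied carbon, and then S4-C8 at the methylene end. By bond order is meant the Wiberg bond order in the IAO basis, at B3LYP-D3(BJ)/def2-SVP. Setting the two structures side by side, the two members are about the same in the C7-C2 distance, the S4-C8 distance, the mean share of their change in bond order that the two forming bonds have made and the synchronicity, all at the transition state. Inside each member we compare the two forming bonds with each other: S4-C8 and C7-C2 are about equally far along at the transition state of the methylthio member, and at the transition state of the methylseleno member, S4-C8 and C7-C2 are about equally far along. As for the place on the path, the transition state is early in both members.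

At the product end of the step, the reaction energy in electronic energy between the separate, relaxed molecules of the two sides at ωB97M-V/def2-TZVP//B3LYP-D3(BJ)/def2-SVP in the gas phase for the methylseleno member, -56.8 kcal/mol, is lower than that for the methylthio member, -54.7 kcal/mol.

We finish with the barriers at the level that supplied the geometries. The barrier in electronic energy above the separated molecules at B3LYP-D3(BJ)/def2-SVP in the gas phase for the methylseleno member, 2.0 kcal/mol, is lower than that for the methylthio member, 3.4 kcal/mol.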